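How does this six-membered ring lose carbon dioxide, and which of its bonds goes first?

That is a good question, and the place to begin is the drawing itself, so take your time with it: `C[C@@H:4]1[CH:2]=[C:9](C2CC2)[CH2:5][C:1](=O)[O:6]1>>C/[CH:4]=[CH:2]\[C:9](C1CC1)=[CH2:5].O=[C:1]=[O:6]`. On the left is a ring of six atoms, five carbons and one oxygen. Go round it atom by atom. C4 carries a methyl group and is bonded to the ring oxygen O6. Next to C4 stands C2, which bears one hydrogen and is double-bonded to C9. C9 carries the cyclopropyl group. C5 is a methylene group lying between C9 and C1, and C1 is the carbonyl carbon, bonded to O6 as well. On the right, the methyl group is again on C4 and the cyclopropyl group again on C9, while C1 has left with O6 and its carbonyl oxygen as carbon dioxide. The step drawn here, read from left to right, is a retro-hetero-Diels-Alder loss of carbon dioxide from a 3,6-dihydro-2-pyranone to a diene.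

Now compare the two sides bond by bond. C5-C1 and C4-O6 break. C5-C9 and C2-C4 each rise to a double bond. O6-C1 rises to a double bond as well, in the carbon dioxide. C9-C2 drops to a single bond.

That leaves three things open. How high is the barrier to all this? Where along the path does the transition state lie? And do C5-C1 and C4-O6 change together, or one after the other?

For the numbers we need two conventions. In all that comes, barriers are counted from the minimum at the reactant end of the path; unless something else is named they are given in electronic energy, in the gas phase, at B3LYP-D3(BJ)/def2-SVP. Also, bond orders are Wiberg bond orders in the IAO basis and charges are IAO charges.

Let us walk along the path and watch the two bonds that break, the one at the methyl-bearing carbon and the one at the carbonyl carbon. Stop on the climb and look at both of them: at 49% of the stretch of the path in which the bonds change the electronic energy at B3LYP-D3(BJ)/def2-SVP in the gas phase is 38.4 kcal/mol above the minimum at the reactant end of the path, with C5-C1 at 1.68 Å (bond order 0.73), C4-O6 at 2.27 Å (0.26).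

How high does the path go? The climb comes out as a barrier in electronic energy above the minimum at the reactant end of the path at B3LYP-D3(BJ)/def2-SVP in the gas phase that comes to 38.5 kcal/mol. Beside it stands a barrier in electronic energy above the minimum at the reactant end of the path at ωB97M-V/def2-TZVP//B3LYP-D3(BJ)/def2-SVP in the gas phase that comes to 44.6 kcal/mol.

Where does that summit lie in the stretch of the path that we are walking? The transition state comes at 52% of the stretch of the path in which the bonds change. Judged by how far the bond changes have come, the transition state is central.

And how do the two breaking bonds share out their change? Along the path C4-O6 changes before C5-C1. On each bond's own course, C4-O6 reaches half of its change at 36% of the stretch of the path in which the bonds change, and C5-C1 reaches half of its change at 66% of that stretch. C4-O6 is further along than C5-C1 at the transition state. The path runs in one stage.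

Now go on beyond the transition state and look again at the two bonds that tie the carbon dioxide unit to the rest of the molecule. At 75% of the stretch of the path in which the bonds change the electronic energy at B3LYP-D3(BJ)/def2-SVP in the gas phase is 32.3 kcal/mol above the minimum at the reactant end of the path, with C5-C1 at 1.98 Å (bond order 0.34), C4-O6 at 2.52 Å (0.05). The point at 75% of that stretch is not the path's end: its energy stands 29.8 kcal/mol above the minimum at the product end of the path. The step carries a 2.5 kcal/mol reaction energy in electronic energy between the minima at the two ends of the path at B3LYP-D3(BJ)/def2-SVP in the gas phase.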